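As drawn, `[CH:8]#[N+:7][O-:2]` is a chain of three heavy atoms: C8 bears a hydrogen, N7 carries the formal positive charge and O2 the negative one. Its partner `COC(=O)[C:3]1=[CH:4]CCCC1=O` is a six-membered ring whose double bond C3-C4 has the methyl ester group on C3, next to the ring ketone, and a hydrogen on C4. In the product `COC(=O)[C@:3]12[CH:8]=[N:7][O:2][C@H:4]1CCCC2=O` the bonds C8-C3 and O2-C4 are new bonds. C3 ends up with four carbon neighbours.

From the structures one would expect a low climb for so small a dipole. The forecaster reasoned that making a quaternary carbon at C3 should cost something at the saddle point. It reasoned that the two carbonyl groups would partly offset that cost. For the energy of the step, the forecaster argued that trading two pi bonds for two sigma bonds should release a great deal of energy, and that fusion onto the six-membered ring would take back only a small part.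

A convention is needed before any number: what follows is electronic energy at ωB97M-V/def2-TZVP on geometries from B3LYP-D3(BJ)/def2-SVP in the gas phase wherever nothing else is named, with each barrier counted from the separated molecules. For the saddle point, a ring of five reacting atoms with a carbonyl group s-cis to the reacting double bond beside it, the calculation gives a 10.8 kcal/mol barrier in electronic energy above the separated molecules at ωB97M-V/def2-TZVP//B3LYP-D3(BJ)/def2-SVP in the gas phase. On the height of the climb, the blind forecast of 12.0 kcal/mol for the barrier in electronic energy above the separated molecules at ωB97M-V/def2-TZVP//B3LYP-D3(BJ)/def2-SVP in the gas phase lies 1.2 kcal/mol over the calculated value and counts as a hit. The step as a whole comes out with a -46.6 kcal/mol reaction energy in electronic energy between the separate, relaxed molecules of the two sides at ωB97M-V/def2-TZVP//B3LYP-D3(BJ)/def2-SVP in the gas phase. The blind forecast of -48.0 kcal/mol for the reaction energy in electronic energy between the separate, relaxed molecules of the two sides at ωB97M-V/def2-TZVP//B3LYP-D3(BJ)/def2-SVP in the gas phase lies 1.4 kcal/mol under the calculated value and counts as a hit.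

The same saddle point can be counted from another starting point. The two molecules form a complex, and from there the computed result is a 17.2 kcal/mol barrier in electronic energy above the complex of the two partners at ωB97M-V/def2-TZVP//B3LYP-D3(BJ)/def2-SVP in the gas phase. At the level of the geometry itself, counted from the complex of the two partners the barrier in electronic energy at B3LYP-D3(BJ)/def2-SVP in the gas phase is 9.0 kcal/mol higher than counted from the separated molecules. The depth of the complex is no sharp number here: in a double-zeta basis close partners borrow each other's basis functions, and that lowers both the complex and the transition state by a few kcal/mol against the separated molecules.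

Next comes the level of theory, geometries unchanged: with the saddle point and the minima on both sides kept as optimised at B3LYP-D3(BJ)/def2-SVP, the barrier in electronic energy above the separated molecules in the gas phase comes to 6.7 kcal/mol at B3LYP-D3(BJ)/def2-SVP, 5.2 kcal/mol at B3LYP-D3(BJ)/6-31G(d), 13.6 kcal/mol at M06-2X/def2-TZVP and 10.8 kcal/mol at ωB97M-V/def2-TZVP. Against the geometry's own level, going from B3LYP-D3(BJ)/def2-SVP to M06-2X/def2-TZVP//B3LYP-D3(BJ)/def2-SVP, in electronic energy in the gas phase, raises the barrier, counted from the separated molecules, by 6.9 kcal/mol. In the other direction, going from B3LYP-D3(BJ)/def2-SVP to B3LYP-D3(BJ)/6-31G(d)//B3LYP-D3(BJ)/def2-SVP, in electronic energy in the gas phase, lowers the barrier, counted from the separated molecules, by 1.5 kcal/mol.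

The continuum models come last. For acetonitrile, going from the gas phase to a conductor-like polarizable continuum model of acetonitrile at B3LYP-D3(BJ)/def2-SVP, in electronic energy, raises the barrier, counted from the separated molecules, by 3.1 kcal/mol, and going from the gas phase to the SMD (solvation model based on density) continuum model of acetonitrile at B3LYP-D3(BJ)/def2-SVP, in electronic energy, raises the barrier, counted from the separated molecules, by 2.5 kcal/mol. For toluene, going from the gas phase to a conductor-like polarizable continuum model of toluene at B3LYP-D3(BJ)/def2-SVP, in electronic energy, raises the barrier, counted from the separated molecules, by 1.6 kcal/mol, and going from the gas phase to the SMD (solvation model based on density) continuum model of toluene at B3LYP-D3(BJ)/def2-SVP, in electronic energy, raises the barrier, counted from the separated molecules, by 1.9 kcal/mol.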